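`C/[N:4]=[C:1](\C)[O:2][c:3]1ccc(Br)cc1`

One bond has to be made and one broken, C3-N4 and C3-O2 in the labels of the reaction as drawn: `C/[N:4]=[C:1](\C)[O:2][c:3]1ccc(Br)cc1>>C[N:4]([C:1](C)=[O:2])[c:3]1ccc(Br)cc1`. As drawn, from left to right, this step is a Chapman rearrangement. The reactant, `C/[N:4]=[C:1](\C)[O:2][c:3]1ccc(Br)cc1`, is an aryl imidate: O2 joins the imidate carbon C1 to the ring carbon C3, and N4 is the imine nitrogen. The ring bears a bromine on the carbon para to C3, and C1 and N4 each carry a methyl group. In the drawing, O2 and C1 stand between C3 and N4. The product, `C[C:1](=[O:2])[N:4](C)[c:3]1ccc(Br)cc1`, is a tertiary amide, an isomer of the reactant, with N4 as the amide nitrogen and O2 as the carbonyl oxygen on C1. On the product side, C3-N4 is the new bond, which links the aromatic carbon directly to the nitrogen and gives N4 a third bond to a carbon atom. C3-O2 is gone, and O2 no longer carries the ring. Between these two changes, C1-N4 drops to a single bond and O2-C1 rises to a double bond. Neither structure is drawn with a formal charge on any atom. Throughout this class one molecule becomes another; a reaction energy here is the product side's energy less the reactant side's, taken between the reactant and the product, each at its lowest located minimum; the level is B3LYP-D3(BJ)/def2-SVP in the gas phase, for geometries and harmonic frequencies too. This step's reaction energy: -20.8 kcal/mol in electronic energy, -20.3 kcal/mol with zero-point energy; the correction is +0.5 kcal/mol. Zero-point energy is what vibrations hold even at absolute zero; the number of molecules stays the same, so no free motion is traded for vibration: the correction comes from vibrations that have grown stiffer or softer. Across all classes, over 14,077 computed steps in which one molecule becomes another (none larger than 26 non-hydrogen atoms), the median correction is 0.0 kcal/mol, four in five from -0.9 kcal/mol to +1.8 kcal/mol; without a class to go by, the estimate is the electronic reaction energy itself, give or take 1.8 kcal/mol. The 151 steps counted for this class have their median correction at +0.6 kcal/mol, and four in five of the corrections lie between +0.3 kcal/mol and +0.8 kcal/mol; the step told here stands inside that range. To estimate the reaction energy with zero-point energy of a further step of this class, add 0.6 kcal/mol to its electronic reaction energy and allow 0.3 kcal/mol, that range's farthest reach from its median; what the margin covers is the correction's spread, not the error of a reaction energy. Here the rule by the count of molecules leaves -20.8 kcal/mol as it stands, and the calculation gives -20.3 kcal/mol: a gap of 0.5 kcal/mol, inside that rule's margin of 1.8 kcal/mol. The class's rule on this step: -20.8 kcal/mol plus 0.6 kcal/mol gives -20.2 kcal/mol, 0.1 kcal/mol from the computed -20.3 kcal/mol, inside the class's margin of 0.3 kcal/mol; here the class's rule comes nearer.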